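Let us begin with what we have drawn on the board: `C1CCC(C[C@@H:4](C(Nc2ccc(-c3c([nH]nc3C)C)cc2)=O)NC(=O)c2n(C)ncc2)CC1.C1(=O)c2ccccc2C([N:8]1[O:2])=O>>Cc1c(c(n[nH]1)C)-c1ccc(NC([C:4](NC(c2n(ncc2)C)=O)CC2CCCCC2)=O)cc1.c1cc2c(C(=O)[N:8](C2=O)[OH:2])cc1`. On the left is the substrate, where C4 carries H4, a cyclohexylmethyl group, the nitrogen of one amide group and the carbonyl carbon of another. Beside it is the phthalimide oxyl, with O2 sitting on the ring nitrogen N8. On the right, the former H4 sits on O2 and C4 has lost it. So C4-H4 breaks and H4-O2 forms.

In kind, the step is a hydrogen atom transfer to the phthalimide N-oxyl radical.

Before we look at any number, let us follow somebody who reasoned from the drawing alone. The forecaster was shown the structures, the bonds that change, the method and what was asked, but no number. The forecaster reasoned that the oxyl would act as an electrophilic radical toward H4. It reasoned that the amide nitrogen and the carbonyl on C4 should together stabilise the radical left there. The forecaster judged the C4-H4 bond to be much weaker than an ordinary tertiary one. Charge flowing from C4 toward the oxyl should help the barrier. That stabilisation was expected to be only partly developed at the saddle point, which would work against the gain. The forecaster inferred a single figure for the barrier from these terms. The forecaster pictured a nearly symmetric saddle point with C4-H4 stretched. It expected H4-O2 to be the shorter of the two distances because oxygen-hydrogen bonds are intrinsically shorter.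

Now we turn to the calculation. For everything that comes next, gas-phase electronic energy is meant, measured from the two partners' complex. The source of the energies and coordinates is a neural network potential, OrbMol v2. The potential approximates ωB97M-V with def2-TZVPD. A small network taught on like steps at the potential's target DFT level adjusted the electronic energies and left the geometries unchanged.

What does the energy balance of the step look like? On the board we write a reaction energy of 13.9 kcal/mol between the minima at either end, with the products still together as one complex. And how high is the step? It comes out as a 22.3 kcal/mol barrier. The blind guess of 12.0 kcal/mol for the barrier lay 10.3 kcal/mol too low. Just one starting conformer and arrangement of the partners was followed.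

Let us look inside the oxyl next. Here the calculation returns an N8-O2 separation of 1.25 Å at the path's reactant end, N8-O2 at 1.32 Å in the transition structure and N8-O2 at 1.36 Å at the path's end.

What do we see on the carbon side? At C4 we have C4-H4 at 1.09 Å at the start of the path and C4-H4 at 1.31 Å at the saddle point. The guess of 1.28 Å for C4-H4 was 0.03 Å too short.

That leaves the oxygen side. On O2 the optimised structures show H4-O2 measuring 1.24 Å in the transition structure and H4-O2 at 0.98 Å at the path's end. The blind guess of 1.23 Å for H4-O2 at the saddle point proved 0.01 Å too short. The electronic energies hold no zero-point energy, while a hydrogen moves in this step.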